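The bonds in question in `Cc1ccc(C(=O)NCC2CCCCC2)cc1C(=O)N(C[CH:3]=[CH2:9])c1cnc(N)c[c:5]1>>Cc1ccc(C(=O)NCC2CCCCC2)cc1C(=O)N1C[CH:3][CH2:9][c:5]2cc(N)ncc21` are C9-C5, which forms, and C9-C3, which becomes single; the drawing shows no bond breaking. C5 is a pyridine ring carbon with the unpaired electron of the reactant, and it stands next to the ring carbon that bears the amide nitrogen. On its other side, a ring CH separates it from the carbon with the amino group. C9 is the terminal methylene of the allyl group, and C3 is the inner CH, tied through a methylene to the same amide nitrogen. That nitrogen also carries the benzoyl group, with its methyl group and its second amide. The new ring runs through the amide nitrogen, the allyl methylene, C3, C9, C5 and the neighbouring ring carbon, and in the product as drawn the unpaired electron sits on C3. In kind, the step is a closure of a six-membered ring by an aryl radical onto an allyl group.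

The allyl group of the reactant has C9-C3 of length 1.32 Å in the path's first minimum. What separates C9 from C5 at the saddle point, and what has become of the allyl double bond there? The optimised structure has C9-C5 at 2.33 Å in the transition state, alongside C9-C3 measuring 1.34 Å in the transition structure. The closed ring has C9-C5 measuring 1.51 Å at the product end of the path, together with C9-C3 measuring 1.49 Å at the end of the path.

How high is the step, and where does it finish? For the energies, counting starts at the reactant-side minimum, in gas-phase electronic energy. Both energies and geometries stem from the neural network potential OrbMol v2. The computation finds a barrier that comes to 8.4 kcal/mol. The step closes with a reaction energy that comes to -36.0 kcal/mol from start to end of the path. A single initial conformer lies behind the barrier. The potential was trained to match ωB97M-V with def2-TZVPD.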